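Reading the drawing of `C[C:3]1(C)O[C:5]1(O)[OH:6].[CH2:7]=[CH2:4]>>C[C:3](C)(O[C:5](O)=[O:6])[CH2:4][CH3:7]` for what sits on the reacting atoms: C3 carries two methyl groups, C5 carries two hydroxyl groups, one of them O6 with H6 on it, and C4 and C7 carry only hydrogens. The class of this step gathers steps that start from two molecules, drawn from a public data set and recomputed at one level, in each of which, as here, a carbon-carbon bond forms, a carbon-hydrogen bond forms, a carbon-carbon bond breaks, a hydrogen-oxygen bond breaks, a carbon-oxygen single bond becomes a double bond and a carbon-carbon double bond becomes a single bond. The sorting looks at the changing bonds and at which of them share an atom, at nothing beyond in the molecules; the members hold up to 10 non-hydrogen atoms. One molecule is an epoxide: C3, C5 and an unlabelled oxygen close a three-membered ring, and neither ring carbon carries a hydrogen. The other molecule is ethene, with C4 and C7 joined by its double bond. Now the changes, on the epoxide side: the ring bond C3-C5 breaks, O6-H6 breaks, and C5-O6 rises to a double bond. Each ethene carbon takes a new partner from the epoxide: C3-C4 forms at one end, C7-H6 forms at the other, and C4-C7 drops to a single bond. At the saddle point the reacting atoms form a ring of six atoms: C3, C4, C7, H6, O6 and C5. The product is an open chain. New in it is an ethyl group on C3, with C7 as a methyl end holding the former H6; C3 bears this group beside its two methyl groups and the oxygen that used to close the ring. That oxygen now links C3 to C5, and C5 bears it, the remaining hydroxyl group and the doubly bonded O6. In this class two molecules meet at the saddle point; its barriers here are measured from the separated molecules, at B3LYP-D3(BJ)/def2-SVP, on that level's own geometries and harmonic frequencies, each gas ideal at 1 atm, 298.15 K. A free energy of activation holds more than the electronic barrier: the changes in zero-point energy and thermal enthalpy, and the entropy change times minus the temperature. For this step the calculation gives 34.2 kcal/mol in electronic energy and 44.8 kcal/mol in free energy: its correction is +10.6 kcal/mol. At the saddle point the two partners travel and tumble as one body; the free motion that is lost shows in the entropy term, +12.8 kcal/mol by itself. Over 67 counted steps of the class: a median correction of +9.3 kcal/mol, +7.6 kcal/mol to +10.8 kcal/mol for four in five; this step's correction lies inside that range. The rule to carry over: electronic barrier plus 9.3 kcal/mol gives the barrier in free energy, within 1.7 kcal/mol for at least four in five counted steps. For this step the sum is 43.5 kcal/mol, the computed barrier 44.8 kcal/mol: a gap of 1.3 kcal/mol, inside the margin. B3LYP-D3(BJ)/def2-SVP puts this step's electronic barrier too low: on the same geometries ωB97M-V/def2-TZVP gives 43.2 kcal/mol.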